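`CN(C)C(=O)C[C:1](=[O:2])[CH2:6][SiH3:3]>>CN(C)C(=O)C[C:1]([O:2][SiH3:3])=[CH2:6]`

`CCOC(=O)C[C:1](=[O:2])[CH2:6][SiH3:3]>>CCOC(=O)C[C:1]([O:2][SiH3:3])=[CH2:6]`

One class holds both reactions shown: taken from left to right as drawn, either one is a 1,3-shift of a silyl group from carbon to oxygen.

One group separates the dimethylcarbamoyl member from the ethoxycarbonyl member: the dimethylcarbamoyl member has a carbonyl carbon bearing a dimethylamino group, and the ethoxycarbonyl member has a carbonyl carbon bearing an ethoxy group. On the left-hand side of each reaction stands a ketone: C1 is double-bonded to O2 and single-bonded to C6, and C6 is a methylene carbon bonded to the silicon atom Si3. On the right-hand side stands a silyl enol ether: Si3 is bonded to O2, and C6 is a methylene end double-bonded to C1. In both members, the right-hand side has the new Si3-O2 bond, and the Si3-C6 bond is lost. C6-C1 rises to a double bond, and C1-O2 drops to a single bond. The changed group stands on none of these four atoms and next to none of them. On each side of each reaction, one unlabelled methylene carbon joins its carbonyl carbon to C1, which puts that carbonyl carbon two bonds from C1.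

The structures of reactants and products were optimised once, at B3LYP-D3(BJ)/def2-SVP, and both levels use them; lower means further towards the negative; at 1.0 kcal/mol or less apart, two reaction energies are too close to call; the reaction energies compared are electronic ones, for the gas phase; for both members the reaction energy is taken between the reactant and the product, each at its lowest located minimum, right-hand side less left-hand side.

Taken at M06-2X/def2-TZVP, the reaction energy is -8.8 kcal/mol in the dimethylcarbamoyl member's case and -10.9 kcal/mol in the ethoxycarbonyl member's; the two differ by 2.1 kcal/mol, with the ethoxycarbonyl member the lower.

At ωB97M-V/def2-TZVP, -6.0 kcal/mol is computed as the reaction energy of the dimethylcarbamoyl member, -7.7 kcal/mol as that of the ethoxycarbonyl member: the ethoxycarbonyl member is lower in reaction energy by 1.7 kcal/mol.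

The ethoxycarbonyl member's reaction energy less the dimethylcarbamoyl member's equals the energy of an exchange on paper, in which the ethoxycarbonyl member's reaction runs forwards and the dimethylcarbamoyl member's backwards.

On going from M06-2X/def2-TZVP to ωB97M-V/def2-TZVP the reaction energy of the dimethylcarbamoyl member shifts by +2.8 kcal/mol, the one of the ethoxycarbonyl member by +3.2 kcal/mol; that takes the difference from -2.1 kcal/mol to -1.7 kcal/mol: a change of 0.4 kcal/mol.

For this class the count runs over 196 pairs, which draw on 185 reactions: signs aside, the median is 3.0 kcal/mol for a reaction energy's shift and 0.3 kcal/mol for a difference's change, and 0.6 kcal/mol bounds the change in eight pairs out of ten; 144 pairs can be ranked at M06-2X/def2-TZVP, and at ωB97M-V/def2-TZVP the ranking is unchanged in 134, reversed in none and lost, as too close, in 10; that count includes this pair.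

If a further pair from the class is to be judged, carry the difference at M06-2X/def2-TZVP over unchanged; eight times out of ten the difference at ωB97M-V/def2-TZVP lies within 0.6 kcal/mol of that; the lower member stays the lower in 134 of 144 pairs that can be ranked; the 0.3 kcal/mol of a difference compares with 3.0 kcal/mol for a reaction energy on its own: at least double; the accuracy of either level is not what these counts test.

For this pair the rule is off by 0.4 kcal/mol, a miss within the 0.6 kcal/mol that covers eight pairs in ten; at M06-2X/def2-TZVP as at ωB97M-V/def2-TZVP, the lower reaction energy belongs to the ethoxycarbonyl member.

How often such an estimate holds was counted on some computed cases of the class; for further cases it may hold less often.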